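In the step `CC[C@@:7]1(c2ccccc2F)[CH2:4][C:1](=O)[O:8]1>>CC[C:7](c1ccccc1F)=[CH2:4].O=[C:1]=[O:8]`, C7 carries an ethyl group and a phenyl ring with fluorine on the carbon next to the point of attachment, and it is bonded as well to O8 and to the methylene carbon C4; C4 is also bonded to C1, the carbonyl carbon. As drawn, from left to right, this step is a loss of carbon dioxide from a beta-lactone ([2+2] cycloreversion to an alkene). The reactant `CC[C@@:7]1(c2ccccc2F)[CH2:4][C:1](=O)[O:8]1` is a single molecule with a four-membered ring of three carbons and one oxygen. The drawing gives C7 a defined configuration. The product side holds two molecules, the alkene `[CH2:4]=[C:7](CC)c1ccccc1F` and carbon dioxide `O=[C:1]=[O:8]`. Two bonds are gone on that side: C4-C1 and C7-O8. No new pair of atoms is joined. C4-C7 rises to a double bond, which makes C4 the methylene end of the alkene, with two hydrogens, and C7 its substituted carbon, now without a defined configuration. That double bond stands directly on the phenyl ring and on the methylene carbon of the ethyl group. O8-C1 rises to a double bond as well, and C1, still bonded to its carbonyl oxygen, is the central carbon of carbon dioxide. The two levels differ in how the energy is computed, not in the structures: the geometries are those of B3LYP-D3(BJ)/def2-SVP; the comparison is of electronic energies in the gas phase; a reaction energy is the difference between the separate, relaxed molecules of the two sides. The reaction energy of this step is -5.9 kcal/mol at B3LYP-D3(BJ)/def2-SVP, -5.0 kcal/mol at ωB97M-V/def2-TZVP; that is a shift of +0.9 kcal/mol. For this class (172 counted steps), the same change of level shifts the reaction energy by +1.2 kcal/mol in the median, by +0.3 kcal/mol to +1.7 kcal/mol in eight of ten; among those counted, this step lies inside that span. For a further step in this class, the reaction energy at ωB97M-V/def2-TZVP is estimated as the one at B3LYP-D3(BJ)/def2-SVP plus 1.2 kcal/mol, with a margin of 0.9 kcal/mol (how far that span reaches from its median); it is the shift's spread that the margin measures: how near either level comes to the true value is another matter. This step by the rule: -5.9 kcal/mol plus 1.2 kcal/mol comes to -4.7 kcal/mol; at ωB97M-V/def2-TZVP the calculation gives -5.0 kcal/mol, a gap of 0.3 kcal/mol, inside the margin.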